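`C/[C:7](N)=[C:6](N)\[CH:5]=[CH:1]/O`

Bonds to track: C7-C1 forms, and that is the only new bond. Around it, C6-C7 drops to a single bond, C6-C5 rises to a double bond, and C1-C5 drops to a single bond. Nothing breaks outright.

The whole step, with labels, is `C/[C:7](N)=[C:6](N)\[CH:5]=[CH:1]/O>>C[C:7]1(N)[CH:1](O)[CH:5]=[C:6]1N`. The open chain `C/[C:7](N)=[C:6](N)\[CH:5]=[CH:1]/O` has two double bonds joined through C6-C5. C7 carries a methyl group and an amino group, C6 carries the second amino group, C5 has only a hydrogen, and C1 bears the hydroxyl group. C7 and C1 are the two chain ends, so joining them closes a ring, and the product `C[C:7]1(N)[CH:1](O)[CH:5]=[C:6]1N` keeps one double bond between C5 and C6. At the saddle point the reacting atoms C7, C6, C5 and C1 form a ring of four atoms.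

The saddle point and the minima on both sides of it were optimised at B3LYP-D3(BJ)/def2-SVP; every other level here is a single point on those geometries. Questions for myself: how high is the climb to this saddle point? What does the product end cost? How much does each number move when the level changes?

Convention for these notes: energies are given in electronic energy at B3LYP-D3(BJ)/def2-SVP in the gas phase, unless something else is named, and a barrier is counted from the minimum at the reactant end of the path. For the geometry's own level the calculation gives a barrier of 44.3 kcal/mol in electronic energy above the minimum at the reactant end of the path at B3LYP-D3(BJ)/def2-SVP in the gas phase. For the product end it gives a reaction energy in electronic energy between the minima at the two ends of the path at B3LYP-D3(BJ)/def2-SVP in the gas phase that comes to 11.4 kcal/mol.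

Next, the same level with the dispersion term left out, where the calculation gives a barrier of 44.9 kcal/mol in electronic energy above the minimum at the reactant end of the path at B3LYP/def2-SVP//B3LYP-D3(BJ)/def2-SVP in the gas phase. As for the term itself, at B3LYP-D3(BJ)/def2-SVP, in electronic energy, the D3(BJ) dispersion term moves the barrier, counted from the minimum at the reactant end of the path, by 0.6 kcal/mol, which counts as about the same. The product end comes with a reaction energy in electronic energy between the minima at the two ends of the path at B3LYP/def2-SVP//B3LYP-D3(BJ)/def2-SVP in the gas phase that comes to 11.3 kcal/mol.

Then the third level, for which the calculation gives a barrier of 46.5 kcal/mol in electronic energy above the minimum at the reactant end of the path at ωB97M-V/def2-TZVP//B3LYP-D3(BJ)/def2-SVP in the gas phase. The product end here has a reaction energy in electronic energy between the minima at the two ends of the path at ωB97M-V/def2-TZVP//B3LYP-D3(BJ)/def2-SVP in the gas phase that comes to 7.7 kcal/mol. For the barrier shift against the geometry's own level, going from B3LYP-D3(BJ)/def2-SVP to ωB97M-V/def2-TZVP//B3LYP-D3(BJ)/def2-SVP, in electronic energy in the gas phase, raises the barrier, counted from the minimum at the reactant end of the path, by 2.2 kcal/mol.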